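`C[C:5]1=[CH:8][CH2:1][S:4](=O)(=O)[CH2:7][CH:6]=[CH:9]1>>C/[C:5]([CH:8]=[CH2:1])=[CH:9]/[CH:6]=[CH2:7].O=[S:4]=O`

`N#Cc1cccc([C:5]2=[CH:8][CH2:1][S:4](=O)(=O)[CH2:7][CH:6]=[CH:9]2)c1>>N#Cc1cccc(/[C:5]([CH:8]=[CH2:1])=[CH:9]/[CH:6]=[CH2:7])c1.O=[S:4]=O`

Read from left to right, both reactions drawn here are of one class: each is a cheletropic loss of sulfur dioxide from a 2,7-dihydrothiepine 1,1-dioxide to a hexa-1,3,5-triene whose middle double bond is cis along the chain.

The two structures differ at one place, the group on C5. The methyl member carries a methyl group there; the 3-cyanophenyl member carries a benzene ring joined to C5 through a ring carbon, with a cyano group meta to that link. Everything else is common to both. Each starting molecule is a seven-membered ring of six carbons and one sulfur, running from S4 through C1, C8, C5, C9, C6 and C7 back to S4. The sulfur S4 carries two oxygens and stands between the two methylene carbons C1 and C7. The ring holds two double bonds, C8-C5 and C9-C6.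

In both members two bonds break, C1-S4 and C7-S4, and no new bond forms between separate atoms. In the carbon frame, C1-C8, C5-C9 and C6-C7 each rise to a double bond, while C8-C5 and C9-C6 each drop to a single bond. The changed group therefore sits on neither breaking bond. Its atom C5 is separated from C1 by C8, and from C7 by C9 and C6. The products are sulfur dioxide, made of S4 and its two oxygens, and an open chain of six carbons with three double bonds. The group stays on C5, at one end of the middle double bond, C5-C9.

Two barriers that lie 1.0 kcal/mol or less apart count as too close to call; one set of geometries, from B3LYP-D3(BJ)/def2-SVP, serves both levels; all barriers here are electronic energies in the gas phase; the zero of both barriers is the reactant at its lowest located minimum.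

At B3LYP-D3(BJ)/def2-SVP one finds a barrier of 21.3 kcal/mol for the methyl member and of 20.2 kcal/mol for the 3-cyanophenyl member: the two lie 1.1 kcal/mol apart, and the 3-cyanophenyl member has the lower barrier.

For the methyl member the barrier at B3LYP-D3(BJ)/def2-TZVP is 26.3 kcal/mol, for the 3-cyanophenyl member it is 25.2 kcal/mol; the gap is 1.1 kcal/mol, and the lower barrier is the 3-cyanophenyl member's.

Going from B3LYP-D3(BJ)/def2-SVP to B3LYP-D3(BJ)/def2-TZVP, the barrier of the methyl member moves by +5.0 kcal/mol, that of the 3-cyanophenyl member by +5.0 kcal/mol: taken as the 3-cyanophenyl member's barrier less the methyl member's, the gap is -1.1 kcal/mol before the change and after, the same to the tenth.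

With 128 pairs of 92 reactions of this class counted, the sizes of the moves have these medians: 4.9 kcal/mol for a barrier, 0.2 kcal/mol for a gap; for eight of ten gaps the move is 0.6 kcal/mol or less; of the 67 pairs whose gap is called at B3LYP-D3(BJ)/def2-SVP, the order at B3LYP-D3(BJ)/def2-TZVP is the same in 60, the reverse in none and too close to call in 7; this pair is one of those counted.

With a further pair of the class in view, the gap at B3LYP-D3(BJ)/def2-SVP stands for the gap at B3LYP-D3(BJ)/def2-TZVP, give or take 0.6 kcal/mol in eight cases of ten; the barriers themselves move at least twice as far: 4.9 kcal/mol in the median against 0.2 kcal/mol; these numbers are on the change of level alone, not on how true either level is.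

This pair's gap moves by 0.0 kcal/mol, within the allowance of 0.6 kcal/mol; and the order stands: the lower barrier is the 3-cyanophenyl member's at B3LYP-D3(BJ)/def2-SVP and at B3LYP-D3(BJ)/def2-TZVP.

How often such an estimate holds was counted on some computed cases of the class; for further cases it may hold less often.

With the geometries unchanged, a better level, ωB97M-V/def2-TZVP, gives barriers of 38.4 kcal/mol for the methyl member and 37.3 kcal/mol for the 3-cyanophenyl member.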